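The first molecule, `[CH2:1]=[C:9]=[NH:4]`, is a chain of three atoms: a methylene end C1, a central carbon C9, and an imine nitrogen N4 that bears one hydrogen. The second, `C[NH:3][CH:5]=O`, has a nitrogen N3 that carries a methyl group and one hydrogen and is bonded to the formyl carbon C5.

Which bonds have to change to reach `[H]/[N:4]=[C:9](/[CH2:1][CH:5]=O)[NH:3]C`? C1-C5 forms, N3-C9 forms, and N3-C5 breaks. The formyl group thus passes from N3 to C1, while N3 ends up on C9. C1-C9, drawn double in the reactant, drops to a single bond. N4 keeps its hydrogen and stays on C9.

What shape does the saddle point take? C1, C9, N3 and C5 form a ring of four atoms there; N4 stands outside that ring. The geometries were optimised at B3LYP-D3(BJ)/def2-SVP, and each other level is a single point on them.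

How high is the barrier, and how does the number depend on the level named with it? A convention comes before any energy: energies are given in electronic energy at B3LYP-D3(BJ)/def2-SVP in the gas phase, unless something else is named, and a barrier is counted from the separated molecules.

What does the dispersion term do to the number? In the calculation, at B3LYP-D3(BJ)/def2-SVP, in electronic energy, the D3(BJ) dispersion term lowers the barrier, counted from the separated molecules, by 6.4 kcal/mol.

What does the step to the remaining level do? Here, set against B3LYP-D3(BJ)/def2-SVP, ωB97M-V/def2-TZVP//B3LYP-D3(BJ)/def2-SVP raises the barrier, counted from the separated molecules, by 2.7 kcal/mol, both in electronic energy in the gas phase.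

What, then, are the barriers themselves? For this one saddle point, on the geometries optimised at B3LYP-D3(BJ)/def2-SVP, the saddle point's and those of the minima on both sides, the barrier in electronic energy above the separated molecules in the gas phase comes to 38.8 kcal/mol at B3LYP-D3(BJ)/def2-SVP, 45.2 kcal/mol at B3LYP/def2-SVP and 41.6 kcal/mol at ωB97M-V/def2-TZVP.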